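Start with what the drawing gives you: which groups sit on the reacting atoms. In `C[CH:6]=[CH2:5].N[CH:4](O)[CH:3](N)O>>N/[C:4](O)=[C:3](\N)O.C[CH2:6][CH3:5]`, C3 and C4 each bear an amino group, a hydroxyl group and one hydrogen; C6 bears a methyl group and one hydrogen, and C5 is a methylene end with no group on it. The steps classed with this one are steps that start from two molecules, taken from a public data set and computed anew; they share one pattern of bonds with it: two carbon-hydrogen bonds form, two carbon-hydrogen bonds break, a carbon-carbon single bond becomes a double bond and a carbon-carbon double bond becomes a single bond. The class takes in which changing bonds share an atom and leaves out all else in a structure; in size the members go up to 10 non-hydrogen atoms.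

What are the two molecules? The alkene `[CH2:5]=[CH:6]C` is propene, with C6 and C5 as the carbons of its double bond. The other partner, `N[CH:4](O)[CH:3](N)O`, is a saturated two-carbon chain, and C3 and C4 are its two carbons.

Which bonds change? Each hydrogen that the chain gives up ends on an alkene carbon. H4 is the hydrogen on C4: H4-C4 breaks and C5-H4 forms. H3 is the hydrogen on C3: H3-C3 breaks and C6-H3 forms. C3, C4, H4, C5, C6 and H3 are the reacting atoms, and at the saddle point they form a ring of six atoms. And the carbon frames? C3-C4 rises to a double bond, and C6-C5 drops to a single bond.

What comes out? You get `N/[C:4](O)=[C:3](\N)O`, where C3 and C4 now bear the amino group, the hydroxyl group and each other, and propane, `C[CH2:6][CH3:5]`, where C5 is a methyl end and C6 a methylene.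

The two barriers are taken from the separated molecules; one level serves throughout, B3LYP-D3(BJ)/def2-SVP, for geometries and harmonic frequencies too; free energies are for ideal gases at 1 atm each, 298.15 K; in this class two molecules meet at the saddle point. A free energy of activation holds more than the electronic barrier: the changes in zero-point energy and thermal enthalpy, and the entropy change times minus the temperature. In electronic energy the barrier is 47.2 kcal/mol, in free energy 54.8 kcal/mol: this step's correction comes to +7.6 kcal/mol. +12.2 kcal/mol is the entropy term by itself: where two molecules moved and turned freely, one unit does so at the saddle point, and the rest has become vibration. +8.1 kcal/mol is the median correction over 74 of the class's steps, and +7.2 kcal/mol to +9.0 kcal/mol holds four in five of them; the step told here lies inside that range. With only the electronic barrier of a further step in hand: add 8.1 kcal/mol, keep 0.9 kcal/mol as margin; at least four of five counted steps lay inside. Applied here the rule yields 55.3 kcal/mol, the calculation 54.8 kcal/mol; that leaves 0.5 kcal/mol, which is inside the margin. B3LYP-D3(BJ)/def2-SVP puts this step's electronic barrier too low: on the same geometries ωB97M-V/def2-TZVP gives 58.7 kcal/mol.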